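Where along its path does the saddle point of this step lie, how does that position go with the reaction energy inside its class and from class to class, and does this step go with its class?

Start at the reactant end of the path, before any bond has started to change, with the reaction as drawn: `CC(=O)O[C:4]1=[CH:1][CH:6]=[CH:9][C@@:7]1(C)[CH:3]=O>>CC(=O)O[C@:4]1([CH:3]=O)[CH:1]=[CH:6][CH:9]=[C:7]1C`. As drawn, from left to right, this step is a [1,5]-sigmatropic shift of an acyl group around a cyclopentadiene ring.

The reactant is built on a ring of five carbon atoms. Read around that ring, the atoms run C4, C1, C6, C9, C7, and C7 is joined back to C4. C4-C1 and C6-C9 are the two double bonds of the ring, and C1-C6 is the single bond between them. C7 is the one ring carbon with no double bond. Its four neighbours are all carbon: C4 and C9 in the ring, the carbon of a methyl group, and C3, the carbon of a formyl group. C3 carries a hydrogen and a doubly bonded oxygen. C4, the ring neighbour of C7, carries an acetoxy group, joined through its oxygen. C1, C6 and C9 each carry one hydrogen.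

The group that moves is the formyl group, and the atom that travels is C3, which goes from C7 to C4. One bond forms, C3-C4, and one breaks, C3-C7. The double bonds of the ring move as well: C4-C1 drops to a single bond, C6-C9 drops to a single bond, C1-C6 rises to a double bond, and C7-C9 rises to a double bond.

The product has the same ring of five carbon atoms. C4 is now its carbon with no double bond, and it bears both the acetoxy group and the formyl group, with C1 and C7 as its ring neighbours. C7 keeps its methyl group and now stands in the double bond to C9. C3 keeps its hydrogen and its oxygen throughout. Each drawn structure has one stereocentre: C7 in the reactant, C4 in the product.

A bond's progress is the share made of its change in Wiberg bond order from end to end of the path; the energies, electronic, in the gas phase, at B3LYP-D3(BJ)/def2-SVP, count from the minimum at the reactant end of the path. The barrier comes to 15.4 kcal/mol, the reaction energy to +1.4 kcal/mol. The saddle point in numbers: C3-C4 1.89 Å (bond order 0.41) and C3-C7 1.90 Å (bond order 0.43). On the mean the two forming and breaking bonds have come 50% of their way at the saddle point; the 97 steps of its class computed alike show a median of 50%, eight of ten between 48% and 52%: this step lies inside that span. These steps split at their median reaction energy, -1.7 kcal/mol: the half with the lower reaction energies has its saddle points at a median of 49%, the other half at 50%: within a point of each other: in this class the two halves do not part; this step is of the half with the higher reaction energies. Three classes, computed alike and ordered by their median reaction energies, each with that median and, behind it, the median of how far the bonds have come at its saddle points: a ring closure of an N-acyl nitrile imine to a 1,3,4-oxadiazole, 44 steps: -31.9 kcal/mol, 16%; a 1,3-shift of boron from carbon to oxygen in an alpha-boryl ketone, 32 steps: -14.0 kcal/mol, 52%; this step's class, 97 steps: -1.7 kcal/mol, 50%. Eight of ten or more of the steps of this step's class keep within 2 points of its median; allow for as much on a next step of the class. At the more reliable ωB97M-V/def2-TZVP the median reaction energy for the ring closure of an N-acyl nitrile imine to a 1,3,4-oxadiazole would be about -41 kcal/mol in place of -31.9 kcal/mol.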